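In `O=[C:1](O)[O:5][CH2:2][OH:6]` the methylene carbon C2 carries two oxygens, the bridging O5 and the hydroxyl oxygen O6, along with two hydrogens. Across O5 stands the carbonyl carbon C1, which bears a doubly bonded oxygen and a hydroxyl group besides O5. The molecule is a neutral, open-chain monoester of carbonic acid, with a hydroxymethyl group on the ester oxygen, and as drawn it contains no ring. The step under discussion is `O=[C:1](O)[O:5][CH2:2][OH:6]>>[O:5]=[CH2:2].O=[C:1](O)[OH:6]`. Its class: steps of two public data sets, computed anew, in which bonds between the same elements form, break and change their order in the same pattern.

Four bonds are concerned, all of them among C1, C2, O5 and O6. C2-O6 breaks, so the hydroxyl oxygen parts from the methylene carbon. C1-O5 breaks, so the bridging oxygen parts from the carbonyl carbon. C1-O6 forms, and this new carbon-oxygen bond places the hydroxyl oxygen of the hydroxymethyl group on the carbonyl carbon. C2-O5 rises to a double bond. One bond thus forms and two break, while a fourth changes its order. At the saddle point C1, O5, C2 and O6 form a ring of four atoms. The doubly bonded oxygen on C1 and the hydroxyl group on C1 stand outside these changes, as do the two hydrogens on C2. As drawn, the hydrogen on O6 stays on O6, so the step moves a whole hydroxyl group between the two carbons and transfers no proton. The products are formaldehyde, `[CH2:2]=[O:5]`, in which C2 now bears O5 as its doubly bonded oxygen, and carbonic acid, `O=[C:1](O)[OH:6]`, in which C1 bears O6 in the place of O5.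

Electronic energies in the gas phase, barriers from the minimum at the reactant end of the path; both levels on geometries from B3LYP-D3(BJ)/def2-SVP. At M06-2X/def2-TZVP this step's barrier is 66.2 kcal/mol, at ωB97M-V/def2-TZVP 62.9 kcal/mol: a move by -3.3 kcal/mol. Of its class 112 steps are computed alike: for them that move has a median of -3.6 kcal/mol, and eight of ten lie between -5.0 kcal/mol and -2.8 kcal/mol: this step lies inside that span. A next step of this class computed alike: its barrier at M06-2X/def2-TZVP plus the class's median, give or take 1.4 kcal/mol, is what to expect at ωB97M-V/def2-TZVP: it held in eight of ten or more of these steps. This step's own sum, 62.6 kcal/mol, misses its barrier at ωB97M-V/def2-TZVP by 0.3 kcal/mol: within the allowance; without the median added the miss is 3.3 kcal/mol; this step is one of the 112 steps counted.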